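On the reactant side stand a furan that carries a methoxy group on a ring carbon, and an aldehyde whose carbonyl carbon is joined to a methoxymethyl group.

`CO[c:3]1[cH:8][cH:1]o[cH:9]1.COC[CH:5]=[O:2]>>COC[C@@H:5]1[C@H:9]2O[C@H:1]([CH:8]=[C:3]2OC)[O:2]1`

In the product the aldehyde's carbon and oxygen bridge the two carbons beside the furan's ring oxygen: C9-C5 forms and C1-O2 forms. In the calculation, the reactant end of the path is one complex in which the two partners lie side by side.

Atom by atom, the IAO charge, at B3LYP-D3(BJ)/def2-SVP, in e at the reactant end of the path, then at the transition state, then at the product end: C9 -0.09, -0.01, 0.04; C3 0.15, 0.21, 0.18; C8 -0.24, -0.23, -0.26; C1 0.04, 0.18, 0.26; C5 0.27, 0.14, 0.08; O2 -0.38, -0.52, -0.42.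

O2 is the carbonyl oxygen of the aldehyde and C5 the carbonyl carbon next to it, the one that holds the methoxymethyl group. Among the computed charges, the two largest shifts toward negative charge among the labelled atoms on the way to the transition state are O2's and C5's: 0.14 e and 0.13 e.

C1 is the furan carbon between the ring oxygen and C8, on the side of the ring away from the methoxy group. For this side of the furan, the largest shift toward positive charge among the labelled atoms on the way to the transition state is C1's: 0.14 e.

Bond by bond, the Wiberg order (IAO basis, at B3LYP-D3(BJ)/def2-SVP) at the reactant end of the path, the transition state, the product end: C9-C5 0.02, 0.62, 0.93; C1-O2 0.01, 0.34, 0.89; C3-C8 1.21, 1.48, 1.75; C9-C3 1.53, 1.13, 0.97; C8-C1 1.62, 1.30, 1.00; C5-O2 1.92, 1.33, 0.96.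

C9-C5 joins the carbonyl carbon to the furan carbon that lies between the ring oxygen and the methoxy-bearing C3, while C1-O2 joins the carbonyl oxygen to the other carbon beside the ring oxygen. The reacting atoms form a ring of six atoms at the endo transition state, and of the bonds that form or break, C9-C5, which forms, has come furthest at the transition state, 66% of its change in bond order, and C1-O2, which forms, least, 38%.

C9-C5 makes up 54% of the stretching of the two forming bonds in the transition state's imaginary mode (448i cm-1): the largest share.

Reactant end of the path, transition state, product end: in that order, the sum of the Wiberg orders of the changing bonds that end at one atom: O2 (C1-O2 and C5-O2): 1.93, 1.67, 1.85, the transition state's the lowest of the three; C5 (C9-C5 and C5-O2): 1.94, 1.95, 1.89, all three within 0.10 of each other; C1 (C1-O2 and C8-C1): 1.63, 1.64, 1.89, the transition state's neither the lowest nor the highest of the three by as much as 0.10.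

For the furan and the aldehyde, the calculation gives a barrier in electronic energy above the separated molecules at ωB97M-V/def2-TZVP//B3LYP-D3(BJ)/def2-SVP in the gas phase that comes to 16.4 kcal/mol.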